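`C[C:9](F)=[C:2]=O.C[C:5](F)=[C:1]=O`

At first sight the forecaster thought that each alpha carbon should be nucleophilic and that each carbonyl carbon should be electrophilic. It reasoned that the two molecules would approach in an antiparallel arrangement, with each playing donor at one end and acceptor at the other.

The step drawn here, read from left to right, is a [2+2] cycloaddition of two ketenes to a cyclobutane-1,3-dione.

Partner A is `CC(F)=C=O`, which bears C2 and C9, and partner B is `CC(F)=C=O`, which bears C1 and C5. C9 and C5 carry the methyl group and the fluorine, while C2 and C1 carry the oxygen. C9-C1 and C2-C5 are the two new bonds, and C9-C2 and C5-C1 drop to single bonds. The drawn product is a four-membered ring of carbon atoms, with its two carbonyl groups across from each other.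

How would these two bonds be expected to form? The forecaster reasoned that electron flow from an alpha carbon into the carbonyl carbon of the other molecule would lead, and that the second bond would close afterward. It expected a single saddle point with one bond running well in front of the other. The forecaster assumed that C2-C5 would be the leading bond and would already be short there. It expected C9-C1 to trail at a long distance.

What would that saddle point look like overall? The forecaster judged that it would be central, since C2-C5 should be largely formed and the carbon skeleton should have bent toward the ring.

And what would the climb cost? The forecaster reasoned that the fully substituted alpha carbons would push the barrier up, and that the loss of entropy on bringing two molecules together would add to the cost.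

Now the optimised structures, and the lengths of the two forming bonds. The saddle point has C9-C1 measuring 1.99 Å at the transition state. The forecast of 2.55 Å for C9-C1 came out 0.56 Å too long.

For the other new bond, the same structure shows C2-C5 measuring 2.89 Å. The forecast of 1.85 Å for C2-C5 came out 1.04 Å too short. The path ends with C9-C1 measuring 1.56 Å at the product end of the path and C2-C5 measuring 1.56 Å.

How far have the bonds come at the saddle point? The bond orders are of Wiberg's kind, in the IAO basis and the charges are IAO charges, at B3LYP-D3(BJ)/def2-SVP. The new bonds stand at a bond order of 0.39 for C9-C1 at the transition state and a bond order of 0.04 for C2-C5. The two bonds of the ketene units stand at a bond order of 1.31 for C9-C2 and a bond order of 1.57 for C5-C1. C9-C1 stands at 43% of its change in bond order, and C2-C5 stands at 4% of its change in bond order. On average the two forming bonds stand at 24% of their change in bond order, and the calculation adds a synchronicity of 0.16 at the transition state. The blind forecast that the transition state would be central does not hold: this is an early transition state.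

Where has the charge gone at this point? Partner A has given up 0.31 e of charge at the transition state, and partner B has taken up 0.31 e of charge at the transition state. On partner A, the path starts with 0.10 e on C9 at the reactant end of the path and reaches 0.17 e on C9 at the transition state. On partner B, it starts with 0.36 e on C1 at the reactant end of the path and reaches 0.26 e on C1 at the transition state.

What, then, does the step cost? Barriers are counted from the complex of the two partners; unless something else is named they are given in free energy (low modes after Grimme, 1 M), in the gas phase, at M06-2X/def2-TZVP//B3LYP-D3(BJ)/def2-SVP. Partner A comes to the saddle point with an electronic distortion energy of partner A of 6.9 kcal/mol at B3LYP-D3(BJ)/def2-SVP in the gas phase. Partner B comes to it with an electronic distortion energy of partner B of 14.8 kcal/mol at B3LYP-D3(BJ)/def2-SVP in the gas phase. Set against these stands an electronic interaction energy of -22.7 kcal/mol between the two distorted partners at the transition state at B3LYP-D3(BJ)/def2-SVP in the gas phase. The step as a whole comes out with a reaction energy of -33.1 kcal/mol in free energy (low modes after Grimme, 1 M) between the minima at the two ends of the path at M06-2X/def2-TZVP//B3LYP-D3(BJ)/def2-SVP in the gas phase.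

And how high is the barrier itself? Keeping the structures of the saddle point and of the minima on both sides as B3LYP-D3(BJ)/def2-SVP gave them, the barrier in free energy (low modes after Grimme, 1 M) above the complex of the two partners in the gas phase is 6.9 kcal/mol at B3LYP-D3(BJ)/def2-SVP, 5.9 kcal/mol at PBE0-D3(BJ)/def2-TZVP, 10.4 kcal/mol at ωB97X-D/6-311+G(d,p), 9.3 kcal/mol at ωB97X-D/def2-SVP and 9.2 kcal/mol at M06-2X/def2-TZVP. The blind forecast of 27.0 kcal/mol for the barrier in free energy (low modes after Grimme, 1 M) above the complex of the two partners at M06-2X/def2-TZVP//B3LYP-D3(BJ)/def2-SVP in the gas phase came out 17.8 kcal/mol too high.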